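Reading `O=[C:1]=[CH:5]C(F)(F)F.C[C:7]1=[CH:8]C1>>C[C@:7]12C[C@H:8]1[C@@H:5](C(F)(F)F)[C:1]2=O` by the groups on the reacting atoms: C5 carries the trifluoromethyl group and a hydrogen, C1 is the ketene carbon that holds the oxygen, C7 carries the methyl group, and C8 carries a hydrogen.

As drawn, from left to right, this step is a [2+2] cycloaddition of a ketene with an alkene to a cyclobutanone.

The ketene `O=[C:1]=[CH:5]C(F)(F)F` has two double bonds meeting at C1, one to C5 and one to the oxygen. The alkene `C[C:7]1=[CH:8]C1` is a cyclopropene: a three-membered ring with one double bond, and a methylene as its third corner. That double bond is C7-C8.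

The product side is the one molecule `C[C@:7]12C[C@H:8]1[C@@H:5](C(F)(F)F)[C:1]2=O`, which holds a four-membered ring and a three-membered ring fused along one shared bond. Two bonds form, C5-C8 and C1-C7. No pair of atoms loses its bond outright. C5-C1 drops to a single bond. C7-C8 drops to a single bond, and it is the bond the two rings share.

In the product, C7 has four carbon neighbours: the methyl carbon, the methylene, C8 and C1. C8 holds its hydrogen, the methylene, C7 and C5. C5 holds its hydrogen, the trifluoromethyl group, C8 and C1. The drawing gives a defined configuration at C5, C7 and C8.

One set of geometries, optimised at B3LYP-D3(BJ)/def2-SVP, serves both levels; electronic energies in the gas phase are used throughout; a reaction energy is the difference between the separate, relaxed molecules of the two sides. For this step the calculation gives a reaction energy of -47.9 kcal/mol at B3LYP/def2-SVP and of -54.1 kcal/mol at B3LYP-D3(BJ)/def2-SVP; the shift is -6.2 kcal/mol. For this class (85 counted steps), the shift has its median at -6.2 kcal/mol; -7.5 kcal/mol to -5.0 kcal/mol holds eight of ten; this step is among those counted and lies inside that span. On a further step of the class, its reaction energy at B3LYP/def2-SVP less 6.2 kcal/mol stands for the one at B3LYP-D3(BJ)/def2-SVP; the margin is 1.3 kcal/mol (how far the span above reaches from its median); the margin is on the shift between the two levels alone, not on how accurate either level is. Worked on this step, -47.9 kcal/mol less 6.2 kcal/mol makes -54.1 kcal/mol: the value at B3LYP-D3(BJ)/def2-SVP, to the tenth.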